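How far is the barrier of a step like this one corrected, and what margin do I keep on a further step?

Start with the drawing, `[H]/[N:7]=[CH:5]/C(O)C[CH:4]([OH:1])[CH2:8]O>>OC(C[CH:4]=[O:1])[CH:5]([NH2:7])[CH2:8]O`: C5 and N7 are joined by the double bond of an imine, and C4 bears the hydroxyl group of O1 and H1 beside the hydroxymethyl carbon C8. This step is classed by the bonds that change in it: a carbon-carbon bond forms, a hydrogen-nitrogen bond forms, a carbon-carbon bond breaks, a hydrogen-oxygen bond breaks, a carbon-oxygen single bond becomes a double bond and a carbon-nitrogen double bond becomes a single bond; the other members are steps that start from one molecule, taken from a public data set and computed anew, that share this pattern. For the class it counts which bonds change and which of them share an atom, nothing else in the molecule; no member has more than 10 non-hydrogen atoms.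

The reactant is an open chain of five carbons. The imine carbon C5 stands at one end of it, with one hydrogen of its own, and N7 also bears one hydrogen. The carbon joined to C5 carries a hydroxyl group, and a methylene carbon links that carbon to C4. C8, a methylene carbon with its own hydroxyl group, stands at the other end of the chain.

In this step C4-C8 breaks and C8-C5 forms. O1-H1 breaks and N7-H1 forms. C4-O1 rises to a double bond, and C5-N7 drops to a single bond. At the saddle point C4, O1, H1, N7, C5 and C8 form a ring of six atoms. New in the product `[NH2:7][CH:5]([CH2:8]O)C(O)C[CH:4]=[O:1]` are an aldehyde group at C4 and an amino group at N7, and C5 now bears N7, C8, one hydrogen and the carbon with the hydroxyl group.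

The two barriers are taken from the minimum at the reactant end of the path; one level serves throughout, B3LYP-D3(BJ)/def2-SVP, for geometries and harmonic frequencies too; free energies are for an ideal gas at 1 atm, 298.15 K; in this class one molecule passes through the saddle point. A Gibbs free energy of activation adds to the electronic barrier the changes in zero-point energy, thermal enthalpy and, times minus the temperature, entropy. In free energy the barrier of this step reads 58.1 kcal/mol, in electronic energy 60.9 kcal/mol: they differ by the correction, -2.8 kcal/mol. Counted over 30 of the class's steps, the correction has a median of -2.8 kcal/mol; the middle four fifths reach from -4.2 kcal/mol to -1.8 kcal/mol; the step told here lies inside that range. The rule to carry over: electronic barrier less 2.8 kcal/mol gives the barrier in free energy, within 1.4 kcal/mol for at least four in five counted steps. Checked on this step itself: 58.1 kcal/mol from the rule, 58.1 kcal/mol from the calculation, a distance of 0.0 kcal/mol, inside the margin. B3LYP-D3(BJ)/def2-SVP puts this step's electronic barrier too low: on the same geometries ωB97M-V/def2-TZVP gives 68.5 kcal/mol.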